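Start with the bonds in `C[CH:1]=[CH2:3].C[CH2:6][N:8](O)[CH:9]=O>>C/[CH:6]=[N:8]/O.C[CH:1]([CH:9]=O)[CH3:3]`. C3-H6 forms and C1-C9 forms, while H6-C6 breaks and C9-N8 breaks. C6-N8 rises to a double bond, and C1-C3 drops to a single bond. In the drawing, C9 keeps its oxygen, leaves N8 and ends up on C1, the alkene carbon that carries the methyl group. H6 leaves C6 and ends up on C3, the terminal carbon of the alkene. N8 keeps its hydroxyl group and becomes the nitrogen of the oxime, and C9 becomes the aldehyde carbon. Two molecules go in and two come out. At the saddle point the reacting atoms form a ring of six atoms: C1, C3, H6, C6, N8 and C9.

The saddle point and the minima on both sides were optimised at B3LYP-D3(BJ)/def2-SVP, and every other level here is a single point on those geometries. If I plan around this step, what do I want to know? How far does the barrier differ from one level to the next? How high is it at each level? And how do the two sides of the equation compare?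

Before any number, one convention: energies are given in electronic energy at B3LYP-D3(BJ)/def2-SVP in the gas phase, unless something else is named, and a barrier is counted from the separated molecules. Begin with B3LYP/def2-SVP, the geometry's own level minus its dispersion term: at B3LYP-D3(BJ)/def2-SVP, in electronic energy, the D3(BJ) dispersion term lowers the barrier, counted from the separated molecules, by 8.0 kcal/mol. The next two levels carry another basis set as well as another method. Going from B3LYP-D3(BJ)/def2-SVP to M06-2X/def2-TZVP//B3LYP-D3(BJ)/def2-SVP, in electronic energy in the gas phase, raises the barrier, counted from the separated molecules, by 8.5 kcal/mol. For the last of them, going from B3LYP-D3(BJ)/def2-SVP to ωB97M-V/def2-TZVP//B3LYP-D3(BJ)/def2-SVP, in electronic energy in the gas phase, raises the barrier, counted from the separated molecules, by 10.3 kcal/mol.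

What, then, is the height itself, level by level? With the saddle point and the minima on both sides kept as optimised at B3LYP-D3(BJ)/def2-SVP, the barrier in electronic energy above the separated molecules in the gas phase comes to 47.2 kcal/mol at B3LYP-D3(BJ)/def2-SVP, 55.2 kcal/mol at B3LYP/def2-SVP, 55.7 kcal/mol at M06-2X/def2-TZVP and 57.5 kcal/mol at ωB97M-V/def2-TZVP.

Now the two sides of the equation. The left side carries a carbon-carbon double bond and the right side a carbon-nitrogen double bond, and both sides carry a carbonyl group. How do the separated molecules of the two sides stand against each other? The calculation starts from a -0.3 kcal/mol reaction energy in electronic energy between the separate, relaxed molecules of the two sides at B3LYP-D3(BJ)/def2-SVP in the gas phase. Next stands a -0.2 kcal/mol reaction energy in electronic energy between the separate, relaxed molecules of the two sides at B3LYP/def2-SVP//B3LYP-D3(BJ)/def2-SVP in the gas phase, and then comes a -1.1 kcal/mol reaction energy in electronic energy between the separate, relaxed molecules of the two sides at M06-2X/def2-TZVP//B3LYP-D3(BJ)/def2-SVP in the gas phase. The last entry is a -2.7 kcal/mol reaction energy in electronic energy between the separate, relaxed molecules of the two sides at ωB97M-V/def2-TZVP//B3LYP-D3(BJ)/def2-SVP in the gas phase.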